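Which bonds change in this step, and how high is its barrier?

Look first at what sits on or next to the reacting atoms in the reaction as drawn: `Fc1cc(F)cc([C:9]2=[CH:4][C@@H:7]3[CH:10]=[CH:3][C@H:6]2[CH2:8][CH2:11]3)c1>>Fc1cc(F)cc(-[c:9]2[cH:4][cH:7][cH:10][cH:3][cH:6]2)c1.[CH2:8]=[CH2:11]`. As drawn, from left to right, this step is a retro-Diels-Alder loss of an alkene from a bicyclooctadiene to an arene.

The reactant is a bicyclic hydrocarbon core carrying one aryl substituent. C6 and C7 are its two bridgeheads, each bearing one hydrogen, and three two-carbon bridges join them. One bridge is C9 and C4, linked by a double bond. C9 is attached to C6 and bears the substituent, a phenyl ring with fluorine at both meta positions, while C4 bears one hydrogen and is attached to C7. The second bridge is C3 and C10, also linked by a double bond and each bearing one hydrogen, with C3 attached to C6 and C10 attached to C7. The third bridge is saturated: C8 on C6 and C11 on C7, two methylene groups joined by a single bond. Apart from that aryl group on C9, the reacting atoms carry only hydrogen.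

Two bonds break, C7-C11 and C6-C8, the links between the saturated bridge and the bridgeheads. C8-C11 rises to a double bond, and that bridge becomes ethene. The ring bonds C4-C7, C7-C10, C3-C6 and C6-C9 gain double-bond character, and the drawn double bonds C4-C9 and C3-C10 give up double-bond character. The other product holds a new benzene ring made of C3, C4, C6, C7, C9 and C10, with the difluorophenyl group on C9 and one hydrogen on each of the other five ring atoms.

In this class one molecule passes through the saddle point; level, geometries and harmonic frequencies: B3LYP-D3(BJ)/def2-SVP, gas phase; both barriers count from the reactant at its lowest located minimum. Added here is the change in zero-point energy, the energy that a molecule's vibrations keep even at absolute zero. 29.3 kcal/mol in electronic energy, 26.6 kcal/mol with zero-point energy: a correction of -2.7 kcal/mol. Over 113 counted reactions of the class: a median of -2.7 kcal/mol, -3.0 kcal/mol to -2.5 kcal/mol for four in five. What to try on a further reaction of the class: take off 2.7 kcal/mol, allow a margin of 0.3 kcal/mol; at least four cases in five stayed inside that. For this reaction the median correction gives 26.6 kcal/mol, the computed barrier 26.6 kcal/mol: a gap of 0.0 kcal/mol, inside the margin.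

How often such an estimate holds was counted on some computed cases of the class; for further cases it may hold less often.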